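Bonds to track in `N#Cc1cccc([C:1]#[N+:9][N-:2][C:7](C2CC2)=[O:6])c1>>N#Cc1cccc(-[c:1]2[n:9][n:2][c:7](C3CC3)[o:6]2)c1`: C1-O6 forms, and it is the one new bond as drawn. N2-C7 gains double-bond character and C7-O6 drops to a single bond. C1-N9, drawn triple on the left, ends up as a ring bond on the right. Nothing in the drawing breaks outright: the chain C1, N9, N2, C7, O6 stays connected, and O6 gets joined to C1, so the chain closes. The formal charges on N9 and N2 in the reactant are gone in the product. The new heterocycle has five ring members. The cyano group on the benzene ring and the cyclopropyl group on C7 stand unchanged on both sides.

The step drawn here, read from left to right, is a ring closure of an N-acyl nitrile imine to a 1,3,4-oxadiazole.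

One saddle point, several correct barriers: keep them apart. How high is the climb to the saddle point? What becomes of that height as the kind of energy changes? And from where is it counted?

Convention for these notes: the setting, unless another is named: electronic energy, ωB97M-V/def2-TZVP//B3LYP-D3(BJ)/def2-SVP, the gas phase, with a barrier measured from the reactant at its lowest located minimum. The calculation finds a 5.9 kcal/mol barrier at ωB97M-V/def2-TZVP//B3LYP-D3(BJ)/def2-SVP in the gas phase, in electronic energy, above the reactant at its lowest located minimum.

Now up the ladder of energies. The next rung is a 5.5 kcal/mol barrier at ωB97M-V/def2-TZVP//B3LYP-D3(BJ)/def2-SVP in the gas phase, in electronic energy with zero-point energy, above the reactant at its lowest located minimum. The enthalpy of activation is the enthalpy of the transition state minus that of the reactant, which means electronic energy plus zero-point and thermal terms at each point. That rung stands at a 4.9 kcal/mol barrier at ωB97M-V/def2-TZVP//B3LYP-D3(BJ)/def2-SVP in the gas phase, in enthalpy, above the reactant at its lowest located minimum. Then comes a 6.8 kcal/mol barrier at ωB97M-V/def2-TZVP//B3LYP-D3(BJ)/def2-SVP in the gas phase, in free energy (harmonic, 1 atm), above the reactant at its lowest located minimum. For the shift itself, one check: at B3LYP-D3(BJ)/def2-SVP in the gas phase, free energy (harmonic, 1 atm) in place of electronic energy moves the barrier, counted from the reactant at its lowest located minimum, by 0.9 kcal/mol: the two values count as about the same. Swapping the treatment of the low modes brings a 6.3 kcal/mol barrier at ωB97M-V/def2-TZVP//B3LYP-D3(BJ)/def2-SVP in the gas phase, in free energy (low modes after Grimme, 1 atm), above the reactant at its lowest located minimum. The last variation is the standard state, which brings a 6.8 kcal/mol barrier at ωB97M-V/def2-TZVP//B3LYP-D3(BJ)/def2-SVP in the gas phase, in free energy (harmonic, 1 M), above the reactant at its lowest located minimum and a 6.3 kcal/mol barrier at ωB97M-V/def2-TZVP//B3LYP-D3(BJ)/def2-SVP in the gas phase, in free energy (low modes after Grimme, 1 M), above the reactant at its lowest located minimum.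

Next, the zero. One molecule reacts, so there are no partners and no complex to count from. From a second starting point, the climb comes out as a 4.4 kcal/mol barrier at ωB97M-V/def2-TZVP//B3LYP-D3(BJ)/def2-SVP in the gas phase, in electronic energy, above the minimum at the reactant end of the path.

Where does the step lead? The step shows a reaction energy of -33.1 kcal/mol at B3LYP-D3(BJ)/def2-SVP in the gas phase, in electronic energy, between the minima at the two ends of the path. The step has a reaction energy of -42.7 kcal/mol at ωB97M-V/def2-TZVP//B3LYP-D3(BJ)/def2-SVP in the gas phase, in electronic energy, between the minima at the two ends of the path.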